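In `Cc1ccc(/[CH:9]=[CH:5]/[CH:8]=[CH:2]\[CH:4]=[CH2:7])cc1>>Cc1ccc([C@H:9]2[CH2:7][CH:4]=[CH:2][CH:8]=[CH:5]2)cc1` the bond to be made is C7-C9, and no bond has to be broken. As drawn, from left to right, this step is a 6 pi electrocyclic ring closure.

The reactant, `[CH2:7]=[CH:4]/[CH:2]=[CH:8]\[CH:5]=[CH:9]\c1ccc(C)cc1`, is an open chain of six carbon atoms, running C9, C5, C8, C2, C4, C7, with three double bonds in alternation with two single bonds. The double bonds are C5-C9, C2-C8 and C7-C4; the single bonds between them are C8-C5 and C4-C2. The two ends of the chain carry different groups. C7 is a terminal methylene carbon with two hydrogens and no other substituent. C9 carries one hydrogen and an aromatic ring, a phenyl ring with a methyl group para to the point of attachment. C5, C8, C2 and C4 each carry one hydrogen and nothing else. The middle double bond, C2-C8, is drawn cis, with C5 and C4 on the same side of it. The double bond C5-C9 is drawn trans, with the aromatic ring and C8 on opposite sides.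

C7-C9 closes the chain. C7-C4 drops to a single bond, C2-C8 drops to a single bond, and C5-C9 drops to a single bond. C4-C2 rises to a double bond, and C8-C5 rises to a double bond. The product, `Cc1ccc([C@@H:9]2[CH:5]=[CH:8][CH:2]=[CH:4][CH2:7]2)cc1`, is a cyclohexadiene with a new six-membered carbon ring. C7 is now a ring methylene, and C9 is a stereocentre bearing the aromatic ring and one hydrogen, drawn as a single configuration.

Barriers from the reactant at its lowest located minimum, in electronic energy, in the gas phase, on geometries optimised at B3LYP-D3(BJ)/def2-SVP. -0.7 kcal/mol: by so much this step's barrier moves from M06-2X/def2-TZVP, 30.1 kcal/mol, to ωB97M-V/def2-TZVP, 29.4 kcal/mol. Its class, 171 steps computed alike, has a median of -0.4 kcal/mol for that change, with eight of ten from -1.0 kcal/mol to +0.2 kcal/mol: this step lies inside that span. A small median move, -0.4 kcal/mol: on a next step of this class computed alike allow for 0.6 kcal/mol around the barrier at M06-2X/def2-TZVP with the median added: so near the sum came to the barrier at ωB97M-V/def2-TZVP in eight of ten or more of these steps. Held against this step: the sum, 29.7 kcal/mol, lies 0.3 kcal/mol from the barrier at ωB97M-V/def2-TZVP, 29.4 kcal/mol: inside the allowance.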